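Two new bonds are what I have to make in `Clc1ccc([CH:8]=[N+:3]=[N-:2])cc1.CCOC[C:4]#[CH:7]>>CCOC[C:4]1=[CH:7][C@H:8](c2ccc(Cl)cc2)[N:3]=[N:2]1`: C8-C7 forms and N2-C4 forms. That closes a ring of five atoms: C8, N3, N2, C4, C7. No atom pair comes apart. C8-N3 drops to a single bond. C7-C4 is drawn triple on the left and double on the right. C8 carries the para-chlorophenyl ring and a hydrogen, C7 carries a hydrogen, and C4 carries the side chain.

Now the one change. The partner `[N-]=[N+]=Cc1ccc(Cl)cc1` stays the same. The ethoxy member brings the alkyne `[CH:7]#[C:4]COCC`. The methoxymethyl member brings `[CH:7]#[C:4]CCOC`. I read each chain outward from C4. In both, a methylene group stands on C4, an atom that forms a new bond. In the ethoxy member the next atom out is the oxygen. In the methoxymethyl member the next atom out is a second methylene group, and the oxygen stands one place beyond it. That is the whole swap: it sits two atoms from C4, off the reacting atoms.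

What does moving one oxygen do to the barrier? Does it touch the new bond at C4? Does it touch the one at C7? Does the end of the step move?

I need an energy now. Unless something else is named, barriers are counted from the separated molecules and given in electronic energy, in the gas phase, at ωB97M-V/def2-TZVP//B3LYP-D3(BJ)/def2-SVP. For the barrier itself, the calculation finds that from the ethoxy member to the methoxymethyl member the barrier in electronic energy above the separated molecules at ωB97M-V/def2-TZVP//B3LYP-D3(BJ)/def2-SVP in the gas phase goes up by 2.0 kcal/mol, from 14.7 kcal/mol to 16.7 kcal/mol.

Now each transition state. The swap sits on the C4 side. The bond I ask about next is N2-C4: how long is it in each member, and how far has it come? Then C8-C7, with the same two questions. Bond orders are Wiberg bond orders in the IAO basis, at B3LYP-D3(BJ)/def2-SVP. In the optimised structures, the two members are about the same in the C8-C7 distance, the N2-C4 distance, the share of its change in bond order that C8-C7 has made and the share of its change in bond order that N2-C4 has made, all at the transition state.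

And where does the saddle point stand on the path? Computed, the transition state is early in both members.

I turn to the end of the step, `CCOC[C:4]1=[CH:7][C@H:8](c2ccc(Cl)cc2)[N:3]=[N:2]1` and `COCC[C:4]1=[CH:7][C@H:8](c2ccc(Cl)cc2)[N:3]=[N:2]1`. Each keeps its side chain on C4, now a ring carbon. For this end point, the calculation has it that the reaction energy in electronic energy between the separate, relaxed molecules of the two sides at ωB97M-V/def2-TZVP//B3LYP-D3(BJ)/def2-SVP in the gas phase for the ethoxy member, -54.2 kcal/mol, and that for the methoxymethyl member, -53.6 kcal/mol, are about the same.

One check remains: the barrier with the method used for the geometries. With that method, the barrier in electronic energy above the separated molecules at B3LYP-D3(BJ)/def2-SVP in the gas phase for the ethoxy member, 11.3 kcal/mol, is lower than that for the methoxymethyl member, 13.4 kcal/mol.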